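The forecaster in this case had the drawn structures, the bonds that change, the level of theory and the medium, and it had no number from the calculation. The step it was shown is `[CH2:4]=[S+:5][O-:7].c1ccc([C:1]#[CH:6])nc1>>c1ccc([C:1]2=[CH:6][O:7][S:5][CH2:4]2)nc1`. The step drawn here, read from left to right, is a 1,3-dipolar cycloaddition of a sulfine (a thiocarbonyl oxide) to an alkyne. Partner A is `[CH2:4]=[S+:5][O-:7]`, which bears C4, S5 and O7, and partner B is `[CH:6]#[C:1]c1ccccn1`, which bears C1 and C6.

In partner A, C4 is a methylene carbon doubly bonded to S5, which bears a formal positive charge. S5 is singly bonded to O7, which bears a formal negative charge. In partner B, C1 carries the pyridine ring and is triply bonded to C6, the terminal carbon with its hydrogen. Two bonds form, C4-C1 and O7-C6, and they close a five-membered ring of C1, C6, O7, S5 and C4. In the drawn product C4-S5 drops to a single bond, and C1 and C6 stay joined by a double bond. The drawing leaves open how high the barrier stands, how long the two forming bonds are at the transition state, and where that point lies on the path.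

The forecaster reasoned that the carbon end of the sulfine was the softer and more nucleophilic terminus. It reasoned that the oxygen end was hard and carried much of the negative charge. It judged the alkyne somewhat poor in electrons through the attached pyridine ring. From this the forecaster concluded that C4-C1 would be the shorter of the two forming bonds at the transition state and that O7-C6 would be the longer. The forecaster judged sulfines to be reasonably reactive dipoles and alkynes to be poorer dipolarophiles than alkenes, and it guessed a figure for the barrier above the complex of the two partners. The forecaster expected both bonds to be still well extended at the transition state, and it judged that point to be central on the path.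

The calculation locates a saddle point with a single imaginary frequency of 454i cm-1, and the path runs in one stage. At this saddle point the reacting atoms form a ring of five atoms. The optimised structure has C4-C1 measuring 2.22 Å at the transition state; the forecast of 2.20 Å for C4-C1 came out 0.02 Å too short, which counts as a hit. On the oxygen side the structure shows O7-C6 measuring 2.16 Å; the forecast of 2.35 Å for O7-C6 came out 0.19 Å too long. The guess that C4-C1 would be the shorter of the two forming bonds does not hold. The new ring carries C4-C1 measuring 1.52 Å at the product end of the path and O7-C6 measuring 1.34 Å. The motion over the saddle point involves both contacts. C4-C1 makes up 62% of the stretching of the two forming bonds in the imaginary mode, and O7-C6 makes up 38% of the stretching of the two forming bonds in the imaginary mode.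

Bond orders give a second view of the same structure, and the charges are IAO charges and the bond orders are of Wiberg's kind, in the IAO basis, at B3LYP-D3(BJ)/def2-SVP. The bond order of C4-C1 at the transition state, 0.34, and that of O7-C6, 0.31, are about the same. The other bonds of the reacting ring carry a bond order of 1.40 for C4-S5 at the transition state, a bond order of 2.43 for C1-C6 and a bond order of 1.16 for S5-O7. C4-C1 has made 34% of its change in bond order, and O7-C6 has made 26% of its change in bond order. The two forming bonds have made 30% of their change in bond order on average. On the position of that point along the path, the blind forecast that the transition state would be central does not hold: this is an early transition state.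

The charges on the four atoms of the forming bonds complete the description of the structure. C4 carries a charge of -0.55 e on C4 at the reactant end of the path, against a charge of -0.43 e on C4 at the transition state. C1 carries a charge of -0.06 e on C1 at the reactant end of the path, against a charge of -0.08 e on C1 at the transition state. O7 carries a charge of -0.79 e on O7 at the reactant end of the path, against a charge of -0.70 e on O7 at the transition state. C6 carries a charge of -0.17 e on C6 at the reactant end of the path, against a charge of -0.12 e on C6 at the transition state.

Energies now enter, and the level is ωB97M-V/def2-TZVP//B3LYP-D3(BJ)/def2-SVP in the gas phase and the energies are given in electronic energy, unless something else is named; a barrier is counted from the complex of the two partners. Partner A has the HOMO of partner A at -7.3 eV at B3LYP-D3(BJ)/def2-SVP and the LUMO of partner A at -2.3 eV at B3LYP-D3(BJ)/def2-SVP. Partner B has the HOMO of partner B at -6.9 eV at B3LYP-D3(BJ)/def2-SVP and the LUMO of partner B at -1.5 eV at B3LYP-D3(BJ)/def2-SVP. The gap from the HOMO of partner A to the LUMO of partner B at B3LYP-D3(BJ)/def2-SVP, 5.8 eV, is larger than the gap from the HOMO of partner B to the LUMO of partner A at B3LYP-D3(BJ)/def2-SVP, 4.6 eV. The overall step comes with a -50.3 kcal/mol reaction energy in electronic energy between the minima at the two ends of the path at ωB97M-V/def2-TZVP//B3LYP-D3(BJ)/def2-SVP in the gas phase. Taking each partner to its geometry at the saddle point has a price, and the electronic distortion energy of partner A at B3LYP-D3(BJ)/def2-SVP in the gas phase, 11.7 kcal/mol, is larger than that of partner B, 10.6 kcal/mol. Against this price stands an electronic interaction energy of -12.4 kcal/mol between the two distorted partners at the transition state at B3LYP-D3(BJ)/def2-SVP in the gas phase. The 11.7 kcal/mol of electronic energy to distort partner A, the 10.6 kcal/mol of electronic energy to distort partner B and the electronic interaction energy of -12.4 kcal/mol between them add up to the barrier of 9.9 kcal/mol in electronic energy above the separated molecules at B3LYP-D3(BJ)/def2-SVP in the gas phase. The reacting pair faces a barrier of 25.8 kcal/mol in electronic energy above the complex of the two partners at ωB97M-V/def2-TZVP//B3LYP-D3(BJ)/def2-SVP in the gas phase. The blind forecast of 17.0 kcal/mol for the barrier in electronic energy above the complex of the two partners at ωB97M-V/def2-TZVP//B3LYP-D3(BJ)/def2-SVP in the gas phase came out 8.8 kcal/mol too low.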